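Start with the drawing, `C[C:4](=[O:9])/[CH:2]=[CH:3]/C(F)(F)F.CO/[CH:8]=[CH:1]/C>>CO[C@H:8]1[O:9][C:4](C)=[CH:2][C@H:3](C(F)(F)F)[C@@H:1]1C`, and the groups on the reacting atoms. In `C[C:4](=[O:9])/[CH:2]=[CH:3]/C(F)(F)F`, C4 carries a methyl group and the carbonyl oxygen O9, C3 carries the trifluoromethyl group, and C2 sits between C3 and C4. In `C/[CH:1]=[CH:8]/OC`, C8 carries the methoxy group and C1 carries a methyl group. Two bonds form, C3-C1 and O9-C8. C3-C2 drops to a single bond, C2-C4 rises to a double bond, and C4-O9 and C1-C8 each drop to a single bond. The product is a ring of six atoms: O9, C8, C1, C3, C2 and C4.

As drawn, from left to right, this step is a hetero-Diels-Alder reaction of a heterodiene with an alkene. The group on the alkene carbon without the donor sits under the heterodiene's two inner atoms, and the donor group on the alkene points away from them.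

The forecaster reasoned that the trifluoromethyl group and the carbonyl would make the heterodiene strongly electron-poor. The methoxy group on C8 should make the alkene electron-rich. C1 should be the donor end and C3 the acceptor end. The forecaster expected that match to keep the barrier below that of an unactivated cycloaddition. On the energy of the whole step, the forecaster reasoned that a carbonyl pi bond would be lost in place of a second alkene pi bond. That loss should make the reaction less exothermic than an all-carbon cycloaddition. The three adjacent substituents on the product ring should cost some energy too. The forecaster expected a clearly downhill reaction of no dramatic size.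

How high is the climb to the saddle point? Convention before any figure: unless something else is named, an energy here is an electronic energy at ωB97M-V/def2-TZVP on geometries from B3LYP-D3(BJ)/def2-SVP in the gas phase and a barrier is counted from the separated molecules. The calculation finds a 15.6 kcal/mol barrier above the separated molecules, in electronic energy at ωB97M-V/def2-TZVP//B3LYP-D3(BJ)/def2-SVP in the gas phase for this saddle point. The blind forecast of 16.0 kcal/mol for the barrier in electronic energy above the separated molecules at ωB97M-V/def2-TZVP//B3LYP-D3(BJ)/def2-SVP in the gas phase turned out 0.4 kcal/mol too high, which counts as a hit.

Now the other kinds of energy, beginning from that bare electronic value. With zero-point energy included, the same saddle point has a 16.9 kcal/mol barrier above the separated molecules, in electronic energy with zero-point energy at ωB97M-V/def2-TZVP//B3LYP-D3(BJ)/def2-SVP in the gas phase. Enthalpy comes next, and the barrier, counted from the separated molecules, moves by 0.7 kcal/mol when enthalpy takes the place of electronic energy at B3LYP-D3(BJ)/def2-SVP in the gas phase: the two values count as about the same. Free energy with plain harmonic vibrations brings a 30.4 kcal/mol barrier above the separated molecules, in free energy (harmonic, 1 atm) at ωB97M-V/def2-TZVP//B3LYP-D3(BJ)/def2-SVP in the gas phase.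

The treatment of low modes after Grimme gives each vibration an entropy between that of a harmonic oscillator and that of a free rotor, closer to the rotor the softer the vibration, and it keeps zero-point energy and enthalpy harmonic. With those low modes the saddle point stands at a 30.9 kcal/mol barrier above the separated molecules, in free energy (low modes after Grimme, 1 atm) at ωB97M-V/def2-TZVP//B3LYP-D3(BJ)/def2-SVP in the gas phase. The standard state is the last thing to vary: the harmonic route gives a 28.5 kcal/mol barrier above the separated molecules, in free energy (harmonic, 1 M) at ωB97M-V/def2-TZVP//B3LYP-D3(BJ)/def2-SVP in the gas phase, and the Grimme route gives a 29.0 kcal/mol barrier above the separated molecules, in free energy (low modes after Grimme, 1 M) at ωB97M-V/def2-TZVP//B3LYP-D3(BJ)/def2-SVP in the gas phase.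

Where does the step lead? The path ends with a -34.5 kcal/mol reaction energy between the minima at the two ends of the path, in electronic energy at ωB97M-V/def2-TZVP//B3LYP-D3(BJ)/def2-SVP in the gas phase. The geometry method yields a -31.3 kcal/mol reaction energy between the minima at the two ends of the path, in electronic energy at B3LYP-D3(BJ)/def2-SVP in the gas phase. The separated molecules give a -38.6 kcal/mol reaction energy between the separate, relaxed molecules of the two sides, in electronic energy at ωB97M-V/def2-TZVP//B3LYP-D3(BJ)/def2-SVP in the gas phase. The blind forecast of -22.0 kcal/mol for the reaction energy in electronic energy between the separate, relaxed molecules of the two sides at ωB97M-V/def2-TZVP//B3LYP-D3(BJ)/def2-SVP in the gas phase turned out 16.6 kcal/mol too high.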